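`[CH2:3]=[O+:4][O-:2].C1CC1[CH:7]=[CH2:6]>>C1CC1[C@H:7]1[O:2][O:4][CH2:3][CH2:6]1`

`[CH2:3]=[O+:4][O-:2].CC(C)(C)OC(=O)[CH:7]=[CH2:6]>>CC(C)(C)OC(=O)[C@H:7]1[O:2][O:4][CH2:3][CH2:6]1`

Taken from left to right as drawn, the one reaction is a 1,3-dipolar cycloaddition of a carbonyl oxide to an alkene and so is the other.

One change separates the two drawings: the group on C7, cyclopropyl in the cyclopropyl member and tert-butoxycarbonyl in the tert-butoxycarbonyl member. Everything else in these notes goes for both. Left-hand side, two molecules: the carbonyl oxide, a chain of C3, O4 and O2 with a positive formal charge on O4 and a negative one on O2, and an alkene with its double bond between C6 and C7, C6 being the methylene end. Right-hand side, one molecule: a five-membered ring running C7, O2, O4, C3, C6 and back to C7, with no formal charges left. New on the right: C3-C6 and O2-C7, two bonds that the left-hand side lacks. Gone: the double bonds. C3-O4 drops to a single bond, and C6-C7 drops to a single bond. Now the group. On the left-hand side it sits on the alkene carbon C7, on the right-hand side on the ring carbon C7, bonded to O2 and C6. So in both members and on both sides it stands directly on an atom whose bonds change. The atom that joins it to C7 is a carbon of the three-membered ring in the cyclopropyl member and the carbonyl carbon in the tert-butoxycarbonyl member.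

Only the medium changes; the reaction energies stay electronic and at B3LYP-D3(BJ)/def2-SVP; one definition serves both members: right-hand side less left-hand side, taken between the separate, relaxed molecules of the two sides; reaction energies are ranked with their signs, the more negative being the lower, and not ranked at 1.0 kcal/mol or less apart; reactants and products keep their gas-phase structures, and the solvent model is applied to these in a single-point calculation.

In the gas phase the cyclopropyl member shows a reaction energy of -68.2 kcal/mol, the tert-butoxycarbonyl member one of -65.4 kcal/mol; the two differ by 2.8 kcal/mol, with the cyclopropyl member the lower.

The cyclopropyl member's reaction energy in a conductor-like polarizable continuum model of acetonitrile amounts to -64.0 kcal/mol, the tert-butoxycarbonyl member's to -61.0 kcal/mol; the two differ by 3.0 kcal/mol, with the cyclopropyl member the lower.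

The tert-butoxycarbonyl member's reaction energy less the cyclopropyl member's equals the energy of an exchange on paper, in which the tert-butoxycarbonyl member's reaction runs forwards and the cyclopropyl member's backwards.

Between the gas phase and the conductor-like model of acetonitrile the shifts in reaction energy are +4.2 kcal/mol for the cyclopropyl member, +4.4 kcal/mol for the tert-butoxycarbonyl member; the difference was +2.8 kcal/mol and becomes +3.0 kcal/mol: a change of 0.2 kcal/mol.

In this class, where 196 pairs of 175 reactions are counted, 0.6 kcal/mol is the median size of a difference's change, 4.6 kcal/mol that of a reaction energy's shift; in eight pairs out of ten the change is 1.1 kcal/mol or less; a lower member can be named in the gas phase in 136 pairs: in the conductor-like model of acetonitrile the same member is lower in 127, the other in none, and the call is too close in 9; this pair is part of that count.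

On a further pair from this class, the difference in the conductor-like model of acetonitrile can be put equal to the one in the gas phase, a rule that is off by 1.1 kcal/mol or less eight times out of ten; the ranking is kept in 127 of 136 ranked pairs; for a single reaction energy the median shift is 4.6 kcal/mol, two times the difference's 0.6 kcal/mol or more; whether the continuum model is right in itself, these counts do not say.

For this pair the rule is off by 0.2 kcal/mol, a miss within the 1.1 kcal/mol that covers eight pairs in ten; in the gas phase as in the conductor-like model of acetonitrile, the lower reaction energy belongs to the cyclopropyl member.

How often such an estimate holds was counted on some computed cases of the class; for further cases it may hold less often.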